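The forecaster could see the two structures, the bonds that change, the level and the medium; what it could not see was any number from the calculation. Anyone can begin from the same drawing: `C[C:6]#[N+:2][CH2-:5].COC(=O)C[C:8]#[C:1]C>>COC(=O)C[C:8]1=[C:1](C)[C:6](C)=[N:2][CH2:5]1`. The step drawn here, read from left to right, is a 1,3-dipolar cycloaddition of a nitrile ylide to an alkyne. Partner A is `[CH2-:5][N+:2]#[C:6]C`, which bears N2, C5 and C6, and partner B is `C[C:1]#[C:8]CC(=O)OC`, which bears C1 and C8.

What does the drawing alone settle? Two bonds must form, C6-C1 and C5-C8, and the triple bonds C1-C8 and C6-N2 drop to double bonds. C1 bears a methyl group, C6 bears another, and C8 bears the methylene that carries the ester group. The product holds a five-membered ring with one nitrogen in it. What the drawing leaves open is how high the barrier stands, how long the new bonds are at the transition state and how far the step has come by then.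

The forecaster pictured C5 as a strongly nucleophilic carbon and C6 as an electrophilic one, probably mistakenly, since the more nucleophilic end of such a nitrile ylide is usually the nitrile carbon, here C6. It reasoned that the alkyne would be essentially unactivated and that the ester group would make C8 the slightly more electrophilic alkyne carbon, a ranking that is probably mistaken, since the ester's inductive pull would, if anything, give that role to C1. The forecaster concluded that C5 would lead and that C5-C8 would be clearly shorter than C6-C1 at the transition state. It judged that C6-C1 would stay long and only weakly engaged. The forecaster argued that so reactive a dipole would reach an early transition state with the new bonds still long. It thought that bringing two molecules together would add an entropy penalty to the free-energy barrier.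

Each of these claims needs its own test. What must be known at the outset is whether the step has a saddle point to measure. The calculation locates one, with a single imaginary frequency of 307i cm-1.

How long is the bond between C6 and C1 there? The optimised structure has C6-C1 measuring 2.46 Å at the transition state. The forecast of 2.60 Å for C6-C1 turned out 0.14 Å too long, which counts as a hit. And the bond on the other side of the ring? The same structure has C5-C8 measuring 2.53 Å. The forecast of 2.25 Å for C5-C8 turned out 0.28 Å too short. The guess that C5-C8 would be clearly shorter than C6-C1 did not hold. A length needs a yardstick. The product end supplies one, with C6-C1 measuring 1.49 Å at the product end of the path and C5-C8 measuring 1.50 Å.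

How much bonding stands behind those distances? For that question, the charges are IAO charges and the bond orders are of Wiberg's kind, in the IAO basis, at B3LYP-D3(BJ)/def2-SVP. The saddle point has C6-C1 with a bond order of 0.19 at the transition state and C5-C8 with a bond order of 0.19. The bonds already present deserve the same check, and there the calculation has C1-C8 with a bond order of 2.58 and C5-N2 with a bond order of 1.46. Set against the whole path, the two forming bonds have made 18% of their change in bond order on average. The blind forecast that the transition state would be early holds: the saddle point is early.

Which motion carries the atoms across the saddle point? Of the stretching of the two forming bonds in the imaginary mode, C6-C1 makes up 37%, and of the stretching of the two forming bonds in the imaginary mode, C5-C8 makes up 63%. What of the path as a whole? Along the path the bonds change in one stage.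

Which way does charge travel between the partners? Partner A has given up 0.11 e of charge at the transition state, and partner B has taken up 0.11 e of charge at the transition state. The frontier orbitals offer two pairings to compare. The gap from the HOMO of partner A to the LUMO of partner B at B3LYP-D3(BJ)/def2-SVP, 5.6 eV, is smaller than the gap from the HOMO of partner B to the LUMO of partner A at B3LYP-D3(BJ)/def2-SVP, 6.8 eV.

Only now does energy come in, and its terms have to be fixed. The setting, unless another is named: free energy (low modes after Grimme, 1 atm), ωB97M-V/def2-TZVP//B3LYP-D3(BJ)/def2-SVP, the gas phase, with a barrier measured from the separated molecules. Across the whole step the calculation arrives at a reaction energy of -76.5 kcal/mol between the separate, relaxed molecules of the two sides, in free energy (low modes after Grimme, 1 atm) at ωB97M-V/def2-TZVP//B3LYP-D3(BJ)/def2-SVP in the gas phase. Does a surrounding medium move the barrier? The barrier, counted from the separated molecules, rises by 2.6 kcal/mol on the way from the gas phase into the SMD (solvation model based on density) continuum model of acetonitrile, at B3LYP-D3(BJ)/def2-SVP, in electronic energy. The remaining question is the height of the barrier, asked at each level in turn. On the geometries optimised at B3LYP-D3(BJ)/def2-SVP, the saddle point's and those of the minima on both sides, the barrier in free energy (low modes after Grimme, 1 atm) above the separated molecules in the gas phase comes to 21.4 kcal/mol at B3LYP-D3(BJ)/def2-SVP, 26.5 kcal/mol at B3LYP/6-31G(d), 20.7 kcal/mol at PBE0-D3(BJ)/def2-SVP, 21.8 kcal/mol at PBE0-D3(BJ)/def2-TZVP and 23.9 kcal/mol at ωB97M-V/def2-TZVP. The blind forecast of 22.0 kcal/mol for the barrier in free energy (low modes after Grimme, 1 atm) above the separated molecules at ωB97M-V/def2-TZVP//B3LYP-D3(BJ)/def2-SVP in the gas phase turned out 1.9 kcal/mol too low, which counts as a hit.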